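`CC(C)(C)[CH2:8][CH2:6][O:3][C:5](C(F)(F)F)=[O:2]>>CC(C)(C)[CH:8]=[CH2:6].FC(F)(F)[C:5](=[O:3])[OH:2]`

`COC(=O)[CH2:8][CH2:6][O:3][C:5](C(F)(F)F)=[O:2]>>COC(=O)[CH:8]=[CH2:6].FC(F)(F)[C:5](=[O:3])[OH:2]`

Taken from left to right as drawn, the one reaction is an ester pyrolysis (syn elimination of an acid from a carboxylic or carbonic ester) and so is the other.

The single change between the two structures is the group on C8: a tert-butyl group in the 3,3-dimethylbutyl member, a methoxycarbonyl group in the 2-(methoxycarbonyl)ethyl member. On the left-hand side of each reaction stands one molecule, a trifluoroacetate ester. That group is joined to C8, which carries H8; C8 is joined to C6, and C6 through O3 to the carbonyl carbon C5, whose carbonyl oxygen is O2. On the right-hand side stand two molecules: an alkene with C8 and C6 as its double-bonded carbons, and trifluoroacetic acid, in which O2 carries the former H8 and O3 is the carbonyl oxygen. The same bonds change in both reactions. H8-O2 is the new bond; H8-C8 breaks and C6-O3 breaks. C8-C6 rises to a double bond, O3-C5 rises to a double bond, and C5-O2 drops to a single bond. The changed group sits on C8, an atom whose bonds change, on both sides of each reaction: on the left-hand side on the carbon that carries H8, on the right-hand side on a carbon of the alkene double bond.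

The four reaction energies are computed at B3LYP-D3(BJ)/def2-SVP for the gas phase; a difference of 1.0 kcal/mol or less is too close to call; above that, the lower reaction energy is the more negative or less positive one; for both members the reaction energy is taken between the separate, relaxed molecules of the two sides, right-hand side less left-hand side; neither kind of energy has structures of its own: structures and harmonic frequencies are those of B3LYP-D3(BJ)/def2-SVP; in the zero-point-corrected energy each molecule's electronic energy is raised by the zero-point energy of its harmonic vibrations.

In electronic energy the 3,3-dimethylbutyl member shows a reaction energy of 22.2 kcal/mol, the 2-(methoxycarbonyl)ethyl member one of 20.9 kcal/mol: a difference of 1.3 kcal/mol, and the 2-(methoxycarbonyl)ethyl member lies lower.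

For the reaction energy in the zero-point-corrected energy the calculation returns 18.9 kcal/mol for the 3,3-dimethylbutyl member and 17.8 kcal/mol for the 2-(methoxycarbonyl)ethyl member, so that the 2-(methoxycarbonyl)ethyl member lies 1.1 kcal/mol lower.

The difference, the 2-(methoxycarbonyl)ethyl member's reaction energy less the 3,3-dimethylbutyl member's, is itself a reaction energy: that of a formal exchange, the 2-(methoxycarbonyl)ethyl member's reaction run forwards and the 3,3-dimethylbutyl member's run backwards.

The shifts from electronic energy to the zero-point-corrected energy are -3.3 kcal/mol (the 3,3-dimethylbutyl member) and -3.1 kcal/mol (the 2-(methoxycarbonyl)ethyl member); the difference was -1.3 kcal/mol and becomes -1.1 kcal/mol: a change of 0.2 kcal/mol.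

In this class, where 156 pairs of 168 reactions are counted, a pair's difference changes by a median of 0.2 kcal/mol, against 3.0 kcal/mol for a reaction energy alone, both as sizes; in eight pairs out of ten the change is 0.4 kcal/mol or less; a lower member can be named in electronic energy in 87 pairs: in the zero-point-corrected energy the same member is lower in 84, the other in none, and the call is too close in 3; this pair was itself counted.

If a further pair from the class is to be judged, take the difference in the zero-point-corrected energy to be its value in electronic energy: within 0.4 kcal/mol of that value eight times out of ten; of the 87 ranked pairs the ranking survives in 84; the 0.2 kcal/mol of a difference compares with 3.0 kcal/mol for a reaction energy on its own: at least double; the 0.4 kcal/mol reflects how the differences scatter, not how accurate the harmonic treatment is.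

Carried over unchanged, this pair's difference would be off by 0.2 kcal/mol, within the 0.4 kcal/mol allowed; the ranking is the same both times: the 2-(methoxycarbonyl)ethyl member lies lower in electronic energy and in the zero-point-corrected energy.

How often such an estimate holds was counted on some computed cases of the class; for further cases it may hold less often.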